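The forecaster saw the structures, the bonds that change, the level, the medium and what was asked, and it saw no number of the calculation. The step as drawn: `Clc1ccc([CH:8]=[N+:5]=[N-:7])cc1.C[C:2]#[C:1]C(F)F>>C[C:2]1=[C:1](C(F)F)[C@@H:8](c2ccc(Cl)cc2)[N:5]=[N:7]1`. The step drawn here, read from left to right, is a 1,3-dipolar cycloaddition of a diazo compound to an alkyne. Partner A is `[N-:7]=[N+:5]=[CH:8]c1ccc(Cl)cc1`, which bears N5, N7 and C8, and partner B is `C[C:2]#[C:1]C(F)F`, which bears C1 and C2.

Reading the drawing first. N5 is the middle atom of the diazo unit, with C8 and N7 at its two ends. C8 carries an aryl ring with a chlorine on it. C1 carries the difluoromethyl group and C2 carries the methyl group. C1 and C2 stand in a triple bond in partner B and in a double bond in the product. Two bonds form, C8-C1 and N7-C2, and C8-N5 drops to a single bond. The new ring holds C1, C2, N7, N5 and C8, five atoms in all.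

Now the reasoning from the structures alone. The forecaster reasoned that the aryl group would spread the charge of the dipole. It expected a less reactive dipole and a barrier pushed upward. It reasoned that the difluoromethyl group would pull electron density out of C1 and make it the more electrophilic alkyne carbon, a premise that is probably mistaken, since such a group usually makes the far carbon, here C2, the more electrophilic one. The methyl group on C2 should be weakly donating. The forecaster expected C8 to be the nucleophilic end of the dipole, so, on its premise about the alkyne, the pairing of C8 with C1 should be the matched one. The forecaster expected the carbon-carbon distance to be the shorter one because the terminal nitrogen should be the weaker nucleophile and, on that same premise, C2 the weaker electrophile. The forecaster reasoned that the step should release a great deal of energy because two pi bonds would be traded for two sigma bonds and a ring. The forecaster concluded that the transition state should sit early on the path with long forming bonds. It guessed a value for the barrier and a length for each forming bond.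

On to the calculation. The path runs in one stage. What follows is electronic energy at ωB97M-V/def2-TZVP on geometries from B3LYP-D3(BJ)/def2-SVP in the gas phase, with each barrier counted from the complex of the two partners, wherever nothing else is named. How high is the climb? The calculation gives a 19.3 kcal/mol barrier at ωB97M-V/def2-TZVP//B3LYP-D3(BJ)/def2-SVP in the gas phase, in electronic energy, above the complex of the two partners. The blind forecast of 16.0 kcal/mol for the barrier in electronic energy above the complex of the two partners at ωB97M-V/def2-TZVP//B3LYP-D3(BJ)/def2-SVP in the gas phase was 3.3 kcal/mol too low. For the step as a whole, the computed figure is a -49.0 kcal/mol reaction energy at ωB97M-V/def2-TZVP//B3LYP-D3(BJ)/def2-SVP in the gas phase, in electronic energy, between the minima at the two ends of the path.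

A look at the frontier orbitals comes next. Partner A has the HOMO of partner A at -5.7 eV at B3LYP-D3(BJ)/def2-SVP and the LUMO of partner A at -1.8 eV at B3LYP-D3(BJ)/def2-SVP. Partner B has the HOMO of partner B at -7.8 eV at B3LYP-D3(BJ)/def2-SVP and the LUMO of partner B at 0.2 eV at B3LYP-D3(BJ)/def2-SVP. The gap from the HOMO of partner A to the LUMO of partner B at B3LYP-D3(BJ)/def2-SVP, 5.9 eV, and the gap from the HOMO of partner B to the LUMO of partner A at B3LYP-D3(BJ)/def2-SVP, 6.0 eV, are about the same.

Then the geometry, starting with the carbon-carbon contact. The optimised structure has C8-C1 measuring 2.25 Å at the transition state. The forecast of 2.25 Å for C8-C1 was exactly right, which counts as a hit. The nitrogen end of the ring comes next, with N7-C2 measuring 2.29 Å. The forecast of 2.55 Å for N7-C2 was 0.26 Å too long. For comparison, the closed ring has C8-C1 measuring 1.50 Å at the product end of the path and N7-C2 measuring 1.44 Å.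

What about the electrons at the saddle point? Charges are IAO charges and bond orders are Wiberg bond orders in the IAO basis, at B3LYP-D3(BJ)/def2-SVP. Partner A has given up 0.10 e of charge at the transition state, and partner B has taken up 0.10 e of charge at the transition state. Inside the partners, the structure has a bond order of 1.27 for C8-N5 at the transition state, a bond order of 2.47 for C1-C2 and a bond order of 2.28 for N7-N5. Then the new bonds. The bond order of C8-C1 at the transition state, 0.28, and that of N7-C2, 0.26, are about the same. C8-C1 has made 28% of its change in bond order at the transition state, and N7-C2 has made 24% of its change in bond order. The two forming bonds have made 26% of their change in bond order on average, and the structure has a synchronicity of 0.92 at the transition state. The blind forecast that the transition state would be early holds: the transition state is early.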